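`CC(C)(C)[CH2:8][CH2:5][O:2][C:3](C(F)(F)F)=[O:9]`

The bonds of this step change within a ring of six atoms at the saddle point, running through H8, C8, C5, O2, C3 and O9 and back to H8, in the reaction `CC(C)(C)[CH2:8][CH2:5][O:2][C:3](C(F)(F)F)=[O:9]>>CC(C)(C)[CH:8]=[CH2:5].FC(F)(F)[C:3](=[O:2])[OH:9]`. The step drawn here, read from left to right, is an ester pyrolysis (syn elimination of an acid from a carboxylic or carbonic ester). The reactant `CC(C)(C)[CH2:8][CH2:5][O:2][C:3](=[O:9])C(F)(F)F` is the trifluoroacetic ester of an open-chain primary alcohol, and the step splits it into two neutral molecules, the alkene `[CH2:5]=[CH:8]C(C)(C)C` and trifluoroacetic acid `[O:2]=[C:3]([OH:9])C(F)(F)F`. On the alkyl side of the ester, O2 is bonded to C5, a methylene carbon whose one carbon neighbour is C8. C8 is a second methylene carbon, and H8 is one of its two hydrogens. C8 also carries a tert-butyl group, whose quaternary carbon, bearing three methyl groups, is bonded directly to C8. On the acyl side, C3 is the carbonyl carbon of the ester: it holds O9 by a double bond, O2 by a single bond, and it carries the trifluoromethyl group, three fluorines on one carbon. One bond forms, H8-O9, and two break, H8-C8 and C5-O2. The hydrogen H8 thereby passes from C8 to O9, and the alkyl chain parts from the oxygen at C5. Three other bonds change their order. C8-C5 rises to a double bond, which is the double bond of the alkene, with a terminal methylene at C5 and, at C8, one hydrogen and the tert-butyl group. O2-C3 rises to a double bond, and C3-O9 drops to a single bond. The two oxygens trade roles: O2, the alkyl-bound oxygen of the ester, ends as the carbonyl oxygen of the acid, while O9, the carbonyl oxygen of the ester, ends as the hydroxyl oxygen of the acid, bearing H8. C3 keeps its trifluoromethyl group, and the tert-butyl group stays on C8, with no bond inside either group changing. Energies are electronic, at B3LYP-D3(BJ)/def2-SVP in the gas phase, counted from the minimum at the reactant end of the path; how far a bond has come means the share made of its change in Wiberg bond order between the path's two ends. 45.5 kcal/mol up to the saddle point, +10.6 kcal/mol from end to end of the path. The saddle point in numbers: H8-O9 1.37 Å (bond order 0.31), H8-C8 1.27 Å (bond order 0.50) and C5-O2 2.10 Å (bond order 0.30). 52%: so far, on the mean, the three forming and breaking bonds have come at the saddle point; over 68 steps of the class, computed alike, the median is 53%, and the middle eight tenths run from 50% to 55%: this step lies inside that span. Cut in two at their median reaction energy, +9.2 kcal/mol, these steps part so: the less uphill half has its saddle points at a median of 52%, the other half at 54%: 2 points apart, the less uphill half the less far along, but step by step the tie is weak (a correlation of +0.36 between reaction energy and progress; under +0.50): in this class the two halves do not part clearly; this step is of the more uphill half. Three classes computed alike, in the order of their median reaction energies, each with that median and with the median of how far the bonds have come at its saddle points: 123 steps of the kind a 1,3-dipolar cycloaddition of an azomethine imine to an alkene: -37.4 kcal/mol, 31%; 174 steps of the kind a 6 pi electrocyclic ring closure: -22.7 kcal/mol, 40%; this step's own class, 68 steps: +9.2 kcal/mol, 53%. A next step of this step's class has 3 points to allow for around the class's median: eight of ten or more of its steps keep within that.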